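`CCC[C:3](CCC)=[CH:1][CH2:4][N:6]=[N+:2]=[N-:7]`

Reading the drawing: C3 carries two propyl chains and is doubly bonded to C1, which has one hydrogen; next to C1 stands the methylene C4, and C4 holds the azide through N6. The reaction as drawn: `CCC[C:3](CCC)=[CH:1][CH2:4][N:6]=[N+:2]=[N-:7]>>CCC[C:3](CCC)([CH:1]=[CH2:4])[N:7]=[N+:2]=[N-:6]`. As drawn, from left to right, this step is a [3,3]-sigmatropic shift of an allylic azide (Winstein rearrangement). The reactant is an open chain, and its azide runs N6, N2, N7, with a formal positive charge on the central N2 and a formal negative charge on the terminal N7. The N6-C4 bond breaks and the N7-C3 bond forms. The azide ends up on the carbon bearing the propyl chains, joined there through the nitrogen that is terminal in the reactant. C4-C1 rises to a double bond and C1-C3 drops to a single bond. In the product the formal negative charge stands on N6, now the terminal nitrogen. C3 there holds four substituents: two propyl chains, N7 and C1. C1 and C4 make up a terminal alkene, with two hydrogens on C4. The structures are the gas-phase ones throughout, and a solvent model is laid on them in single-point calculations; barriers are told in electronic energy, at B3LYP-D3(BJ)/def2-SVP; a barrier is counted from the reactant at its lowest located minimum. This step's barrier stands at 22.9 kcal/mol in the gas phase and at 21.1 kcal/mol in a conductor-like polarizable continuum model of acetonitrile: the change of medium shifts the barrier by -1.8 kcal/mol. Among the steps counted for the class, 140 in all, eight of ten shifts lie from -2.6 kcal/mol to -0.7 kcal/mol, around a median of -1.7 kcal/mol; this step belongs to those counted and lies within that span. For a further step that belongs to this class, the barrier in the conductor-like model of acetonitrile is estimated as the one in the gas phase less 1.7 kcal/mol, in most cases within 1.0 kcal/mol (so far does the span reach from its median); the margin is as wide as the shift scatters in the class and says nothing of a model's accuracy; more than half of the median shift is margin here (1.0 kcal/mol of 1.7 kcal/mol): the direction carries to a further step, the size much less so. This step's barrier by the rule is 22.9 kcal/mol less 1.7 kcal/mol, which is 21.2 kcal/mol, and the calculation in the conductor-like model of acetonitrile has 21.1 kcal/mol; the gap, 0.1 kcal/mol, lies inside the margin; without the 1.7 kcal/mol of the rule the gap is 1.8 kcal/mol.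

How often such an estimate holds was counted on some computed cases of the class; for further cases it may hold less often.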